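In `CCC/[CH:8]=[CH:3]/[CH2:5][O:6][C:7](OC)=[CH2:2]>>CCC[C@H:8]([CH2:2][C:7](OC)=[O:6])[CH:3]=[CH2:5]`, which bonds change, and what barrier does the step have?

C2-C8 has to be made and O6-C5 has to be broken. The step drawn here, read from left to right, is a Claisen-type [3,3]-sigmatropic rearrangement of an allyl vinyl or allyl aryl ether, sulfide or amine.

The reactant `CCC/[CH:8]=[CH:3]/[CH2:5][O:6][C:7](OC)=[CH2:2]` is an open chain with the ether oxygen O6 inside it. On one side of O6 stands the allyl part: C5 is a methylene group joined to O6, C5 carries C3, and C3 is double-bonded to C8. C8 bears one hydrogen and a propyl group, and as drawn the propyl group and C5 stand trans across that double bond. On the other side of O6 stands the vinyl part: C7 is double-bonded to the terminal methylene carbon C2. C7 also carries a methoxy group, so it bears two oxygen atoms. The reacting atoms thus run in a chain of C2, C7, O6, C5, C3 and C8, and neither drawn molecule holds a ring.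

C2-C8 forms between the two ends of that chain, and O6-C5 breaks inside it. C7-O6 rises to a double bond and C2-C7 drops to a single bond. C5-C3 rises to a double bond and C3-C8 drops to a single bond. At the saddle point the reacting atoms form a ring of six atoms, in a boat.

The product `[CH2:5]=[CH:3][C@H:8](CCC)[CH2:2][C:7](=[O:6])OC` is a methyl ester with a new carbon-carbon bond. C8 is now a stereocentre as drawn, bearing a hydrogen, the propyl group, the methylene carbon C2 and a terminal vinyl group made up of C3 and C5.

Geometries from B3LYP-D3(BJ)/def2-SVP; on them electronic energies in the gas phase, barriers from the reactant at its lowest located minimum. -2.9 kcal/mol: by so much this step's barrier moves from B3LYP/def2-SVP, 24.4 kcal/mol, to B3LYP-D3(BJ)/def2-SVP, 21.5 kcal/mol. Its class, 2,091 steps computed alike, has a median of -3.3 kcal/mol for that change, with eight of ten from -5.2 kcal/mol to -1.6 kcal/mol: this step lies inside that span. For a next step of this class computed alike: add the class's median to the barrier at B3LYP/def2-SVP and allow for 1.9 kcal/mol: so near the sum came to the barrier at B3LYP-D3(BJ)/def2-SVP in eight of ten or more of these steps. This step's own sum, 21.1 kcal/mol, misses its barrier at B3LYP-D3(BJ)/def2-SVP by 0.4 kcal/mol: within the allowance.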